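How far apart do two kinds of calculation put the barrier of this step, and what do I allow for on a next step of its class?

Start with what the drawing shows, the step itself: `C[C:5](C[N:6](C)[CH2:4]C)=[O:3]>>C[C:5]1([O:3][CH2:4]C)C[N:6]1C`. By its class are meant the steps of two public data sets, computed anew, that share its pattern of bonds formed, broken and changed in order between the same elements.

On the left stands a ketone with a tertiary amine one carbon away from its carbonyl group. C5 is the carbonyl carbon. It carries O3 by a double bond, a methyl group, and a methylene carbon that leads on to N6. That nitrogen carries three carbon groups: this methylene, a methyl group, and an ethyl group. The ethyl group is attached through C4, a methylene carbon that also bears the ethyl group's methyl. Neither side of the drawing has a formal charge, and the two sides hold the same atoms, which makes the reactant and the product isomers.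

Now read across to the right. The ethyl group is taken from nitrogen and placed on oxygen: C4-N6 breaks and C4-O3 forms. In the same step N6-C5 forms, and C5-O3 drops to a single bond. At the saddle point, C4, O3, C5 and N6 form a ring of four atoms.

What is new in the product is a three-membered ring made of C5, N6 and the methylene carbon between them. C5 now bears the methyl group and an ethoxy group, joined through O3, and N6 bears its methyl group.

Counted from the minimum at the reactant end of the path: electronic energies, gas phase, geometries from B3LYP-D3(BJ)/def2-SVP throughout. The barrier of this step: 91.8 kcal/mol at M06-2X/def2-TZVP; 90.6 kcal/mol at ωB97M-V/def2-TZVP; the move, -1.2 kcal/mol. The class's own record, 96 steps computed alike: a median move of -0.6 kcal/mol, eight of ten from -2.4 kcal/mol to +0.5 kcal/mol: this step lies inside that span. For a next step of this class computed alike: add the class's median to the barrier at M06-2X/def2-TZVP and allow for 1.8 kcal/mol: in eight of ten or more of these steps the sum lay that near the barrier at ωB97M-V/def2-TZVP. For this step too the sum came within the allowance: 91.2 kcal/mol, 0.6 kcal/mol from its barrier at ωB97M-V/def2-TZVP; with nothing added the two barriers lie 1.2 kcal/mol apart; this step is itself among the 96 steps counted.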